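`C/[N+:4]([CH2-:9])=[CH:6]/C.N#CC[CH:2]=[CH2:8]>>C[N:4]1[CH2:9][CH2:8][C@@H:2](CC#N)[C@H:6]1C`

`C/[N+:4]([CH2-:9])=[CH:6]/C.FC(F)(F)[CH:2]=[CH2:8]>>C[N:4]1[CH2:9][CH2:8][C@H:2](C(F)(F)F)[C@@H:6]1C`

Taken from left to right as drawn, each of the two reactions is a 1,3-dipolar cycloaddition of an azomethine ylide to an alkene.

The one change between the two structures is the group on C2: a cyanomethyl group in the cyanomethyl member, a trifluoromethyl group in the trifluoromethyl member. The left-hand side of each reaction holds two molecules. One is the azomethine ylide, in which N4 bears a positive formal charge, C9 is a methylene carbon with a negative formal charge, and N4 is double-bonded to C6. The other is a terminal alkene with a double bond between C2 and the methylene end C8. The right-hand side of each reaction holds one uncharged molecule with a saturated five-membered ring made up of N4, C9, C8, C2 and C6. The right-hand side has two bonds that the left-hand side lacks: C6-C2 forms, and C9-C8 forms. C6-N4 drops to a single bond. C2-C8 drops to a single bond. On both sides the varied group is attached directly to C2, an atom whose bonds change, and it stands outside the ring on the right. In the cyanomethyl member, a methylene carbon links the cyano group to C2. In the trifluoromethyl member, the carbon bonded to C2 bears three fluorine atoms.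

The four numbers rest on the structures optimised at B3LYP-D3(BJ)/def2-SVP; only the level changes; the reaction energies stay electronic and in the gas phase; a difference of 1.0 kcal/mol or less is too close to call; above that, the lower reaction energy is the more negative or less positive one; either member's reaction energy is a difference between the separate, relaxed molecules of the two sides: right-hand side less left-hand side.

Taken at B3LYP-D3(BJ)/def2-SVP, the reaction energy is -68.2 kcal/mol in the cyanomethyl member's case and -70.1 kcal/mol in the trifluoromethyl member's, so that the trifluoromethyl member lies 1.9 kcal/mol lower.

The cyanomethyl member has a reaction energy of -60.8 kcal/mol at B3LYP-D3(BJ)/def2-TZVP, the trifluoromethyl member one of -60.8 kcal/mol, one and the same value to the tenth: no lower member is named.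

Subtracting the cyanomethyl member's reaction energy from the trifluoromethyl member's gives the energy of a formal exchange: the trifluoromethyl member's reaction forwards, the cyanomethyl member's backwards.

The cyanomethyl member's reaction energy shifts by +7.4 kcal/mol between B3LYP-D3(BJ)/def2-SVP and B3LYP-D3(BJ)/def2-TZVP; the trifluoromethyl member's shifts by +9.3 kcal/mol; the difference between the two changes by 1.9 kcal/mol, from -1.9 kcal/mol to 0.0 kcal/mol.

In this class, where 603 pairs of 487 reactions are counted, the median sizes are 6.9 kcal/mol for the shift of a reaction energy and 0.5 kcal/mol for the change of a difference; in eight pairs out of ten the change stays at 1.1 kcal/mol or less; 488 pairs can be ranked at B3LYP-D3(BJ)/def2-SVP, and at B3LYP-D3(BJ)/def2-TZVP the ranking is unchanged in 441, reversed in none and lost, as too close, in 47; this pair is one of the pairs counted for the class.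

For a pair of the class that was not counted, the difference at B3LYP-D3(BJ)/def2-SVP serves as the estimate at B3LYP-D3(BJ)/def2-TZVP, to within 1.1 kcal/mol eight times out of ten; the lower member stays the lower in 441 of 488 pairs that can be ranked; single reaction energies are shifted at least twice as much, 6.9 kcal/mol against 0.5 kcal/mol in the median; the accuracy of either level is not what these counts test.

Carried over unchanged, this pair's difference would be off by 1.9 kcal/mol, outside the 1.1 kcal/mol allowed; and a ranking is possible at B3LYP-D3(BJ)/def2-SVP (the trifluoromethyl member lower) but not at B3LYP-D3(BJ)/def2-TZVP.

How often such an estimate holds was counted on some computed cases of the class; for further cases it may hold less often.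

On the same geometries the more reliable ωB97M-V/def2-TZVP gives reaction energies of -73.0 kcal/mol for the trifluoromethyl member and -72.7 kcal/mol for the cyanomethyl member.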